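`CC(=O)c1ccc[c:7]([C:5](=[O:6])[N-:4][Br:2])c1`

Let us start with what stands on the board. The nitrogen N4 carries a formal negative charge and a bromine, Br2. Its other neighbour is the carbonyl carbon C5, which also holds the oxygen O6 and the ring carbon C7. An acetyl group stands on the same ring, meta to C7, and the drawing leaves it untouched. Written out, we have `CC(=O)c1ccc[c:7]([C:5](=[O:6])[N-:4][Br:2])c1>>CC(=O)c1ccc[c:7]([N:4]=[C:5]=[O:6])c1.[Br-:2]`. Reading across the arrow, the new bond C7-N4 forms, while C7-C5 breaks and N4-Br2 breaks. The C5-N4 bond rises to a double bond, and the bromine leaves as a bromide ion with the negative charge. The step drawn here, read from left to right, is a Hofmann rearrangement of an N-haloamide anion to an isocyanate and a halide ion.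

Three things are open for us now. How high is the saddle point of this step? From which starting point do we count it? And how far does the number move when we keep the geometries and change the level?

Let us fix our terms: energies are given in electronic energy at ωB97M-V/def2-TZVP//B3LYP-D3(BJ)/ma-def2-SVP (with p functions on hydrogen) in a conductor-like polarizable continuum model of water, unless something else is named, and a barrier is counted from the reactant at its lowest located minimum; the geometries were optimised in that medium too. The calculation gives a barrier of 20.3 kcal/mol in electronic energy above the reactant at its lowest located minimum at ωB97M-V/def2-TZVP//B3LYP-D3(BJ)/ma-def2-SVP (with p functions on hydrogen) in a conductor-like polarizable continuum model of water.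

The path also has a minimum of its own at its reactant end, and we can start the count there. The computed path shows a barrier of 20.1 kcal/mol in electronic energy above the minimum at the reactant end of the path at ωB97M-V/def2-TZVP//B3LYP-D3(BJ)/ma-def2-SVP (with p functions on hydrogen) in a conductor-like polarizable continuum model of water.

Now we hold the geometries still and turn to the level. The barrier in electronic energy above the reactant at its lowest located minimum in a conductor-like polarizable continuum model of water, always with the saddle point and the minima on both sides as optimised at B3LYP-D3(BJ)/ma-def2-SVP (with p functions on hydrogen), comes to 16.3 kcal/mol at B3LYP-D3(BJ)/ma-def2-SVP (with p functions on hydrogen), 15.4 kcal/mol at B3LYP-D3(BJ)/def2-TZVP, 19.3 kcal/mol at ωB97X-D/def2-TZVP and 20.3 kcal/mol at ωB97M-V/def2-TZVP.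

Where does the step lead? The calculation finds a reaction energy of -40.0 kcal/mol in electronic energy between the minima at the two ends of the path at ωB97M-V/def2-TZVP//B3LYP-D3(BJ)/ma-def2-SVP (with p functions on hydrogen) in a conductor-like polarizable continuum model of water. The path shows a reaction energy of -43.4 kcal/mol in electronic energy between the minima at the two ends of the path at B3LYP-D3(BJ)/ma-def2-SVP (with p functions on hydrogen) in a conductor-like polarizable continuum model of water.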